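Which bonds change in the step `F[C:2]1(CC2CCCC2)[N:7]=[N:8]1>>F[C:2]CC1CCCC1.[N:7]#[N:8]`, and how high is its barrier? C2 carries a fluorine atom and a methylene group, and it is bonded to both N7 and N8. As drawn, from left to right, this step is a loss of dinitrogen from a diazirine to a carbene. The reactant `F[C:2]1(CC2CCCC2)[N:7]=[N:8]1` has a three-membered ring made of C2, N7 and N8, with a double bond between N7 and N8. C2 is the one carbon atom of that ring, and it bears no hydrogen. The methylene group on C2 links it to a saturated five-membered carbon ring. N7 and N8 carry no substituents and no formal charge. Two bonds break in this step: C2-N7 and C2-N8. N7-N8 rises to a triple bond, and N7 and N8 depart as `[N:7]#[N:8]`. The new species `F[C:2]CC1CCCC1` has C2 bonded to two neighbours, the fluorine atom and the methylene carbon. Barriers from the reactant at its lowest located minimum, in electronic energy, in the gas phase, on geometries optimised at B3LYP-D3(BJ)/def2-SVP. From M06-2X/def2-TZVP to ωB97M-V/def2-TZVP this step's barrier goes from 39.5 kcal/mol to 37.3 kcal/mol: by -2.2 kcal/mol. In its class 106 steps are computed alike, median move -2.1 kcal/mol; eight of ten of those steps lie between -2.4 kcal/mol and -1.8 kcal/mol: this step lies inside that span. Take the barrier at M06-2X/def2-TZVP of a next step computed alike and add the median of its class; the barrier at ωB97M-V/def2-TZVP should lie within 0.3 kcal/mol of that: it held in eight of ten or more of these steps. With no median added, this step's two barriers, 39.5 kcal/mol and 37.3 kcal/mol, are 2.2 kcal/mol apart; the class's median added gives a sum of 37.4 kcal/mol, 0.1 kcal/mol away: within the allowance. This step belongs to the 106 steps counted.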